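Student: For this step, how far does the barrier differ from one level of theory to another?

Tutor: Let us start with what the drawings show. The molecule `O[CH:3]=[CH2:2]` carries a hydroxyl group on C3, and C3 is double-bonded to C2, a methylene end. The other molecule, `[H]/N=C(/N)[CH:1]=O`, has C1 bearing H1 and a doubly bonded oxygen, and next to C1 stands a carbon with two nitrogens on it. Drawn side by side, the step is `O[CH:3]=[CH2:2].[H]/N=C(/N)[CH:1]=O>>[H]/N=C(/N)[C:1](=O)[CH2:2][CH2:3]O`.

Now compare the two sides. C2-C1 forms, C3-H1 forms, C1-H1 breaks, and C3-C2 drops to a single bond. So H1 leaves C1 for C3 while C2 attaches to C1, in the same step. At the saddle point the reacting atoms form a ring of four atoms.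

The saddle point and the minima on both sides were optimised at B3LYP-D3(BJ)/def2-SVP in the gas phase. Every other level here is a single point on those structures. How high does this saddle point stand above the separated molecules? And how far does that number differ from level to level?

One convention for the rest of this answer: what follows is electronic energy at B3LYP-D3(BJ)/def2-SVP in the gas phase wherever nothing else is named, with each barrier counted from the separated molecules.

Let us take the differences from the geometry's own level and leave the barriers themselves for the end. The order comes from the names: the level that keeps the basis set of the geometry's own level, then the two levels on the other basis set, one functional after the other.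

For the first of these three, in electronic energy in the gas phase, the change from B3LYP-D3(BJ)/def2-SVP to B3LYP/def2-SVP//B3LYP-D3(BJ)/def2-SVP raises the barrier, counted from the separated molecules, by 5.0 kcal/mol. For the second, in electronic energy in the gas phase, the change from B3LYP-D3(BJ)/def2-SVP to M06-2X/def2-TZVP//B3LYP-D3(BJ)/def2-SVP raises the barrier, counted from the separated molecules, by 3.1 kcal/mol. For the third, in electronic energy in the gas phase, the change from B3LYP-D3(BJ)/def2-SVP to ωB97M-V/def2-TZVP//B3LYP-D3(BJ)/def2-SVP raises the barrier, counted from the separated molecules, by 3.3 kcal/mol.

For the barriers themselves, in that same order with the geometry's own level in front, keeping the structures of the saddle point and of the minima on both sides as B3LYP-D3(BJ)/def2-SVP gave them, the barrier in electronic energy above the separated molecules in the gas phase is 44.1 kcal/mol at B3LYP-D3(BJ)/def2-SVP, 49.2 kcal/mol at B3LYP/def2-SVP, 47.3 kcal/mol at M06-2X/def2-TZVP and 47.4 kcal/mol at ωB97M-V/def2-TZVP.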